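Look at what is drawn, and read the groups off it: `CC(C)[C:9]#[N+:4][O-:1].CO[C:8](C)=[CH2:7]>>CO[C@:8]1(C)[O:1][N:4]=[C:9](C(C)C)[CH2:7]1`. As drawn, from left to right, this step is a 1,3-dipolar cycloaddition of a nitrile oxide to an alkene.

What sits at the reacting atoms? On the nitrile oxide, C9 is the carbon end and bears an isopropyl group, with a triple bond to N4, and O1 is the oxygen end. You see formal charges in this molecule: plus on N4, minus on O1. The alkene has two different ends. C7 is an unsubstituted methylene end, while C8 bears a methoxy group and a methyl group.

Which atoms are joined on the product side? Follow the labels: the carbon end C9 is bonded to the methylene end C7, and the oxygen end O1 is bonded to the substituted end C8. Two new bonds stand in the product, C9-C7 and O1-C8.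

And what is gone? Look for a link that is cut and you find none in the drawing; what is lost is multiple bonding. C7-C8 drops to a single bond, and C9-N4 drops to a double bond.

What is the product, then? It is one neutral molecule with a five-membered ring made of O1, N4, C9, C7 and C8, and the formal charges are gone. The new bond at C8 gives that carbon two oxygens, O1 and the methoxy oxygen. C8 is also a stereocentre, and the drawing shows one configuration.

In this class two molecules become one; a single level serves throughout, B3LYP-D3(BJ)/def2-SVP in the gas phase, for geometries and harmonic frequencies too; both reaction energies are taken between the separate, relaxed molecules of the two sides, the reactant side's energy being taken off the product side's; free energies are for ideal gases at 298.15 K, each species at 1 atm. This step has an electronic reaction energy of -45.2 kcal/mol; in free energy it stands at -27.9 kcal/mol: a correction of +17.3 kcal/mol. By itself the entropy term is +15.1 kcal/mol: of two molecules' translation and rotation only one molecule's is left in the product; the remaining +2.2 kcal/mol of the correction comes from zero-point energy and thermal enthalpy. Over 22,021 computed steps of every class in which two molecules become one (up to 28 non-hydrogen atoms), +18.1 kcal/mol is the median correction, and from +16.1 kcal/mol to +19.7 kcal/mol lie four in five; where no class is known, add 18.1 kcal/mol to the electronic reaction energy and keep a margin of 2.0 kcal/mol. That margin comes from the classes counted, most of them cycloadditions, and does not hold for every class: many steps that join two molecules add only about 15 kcal/mol. Narrowed to this class (1,539 counted steps) the median correction is +17.3 kcal/mol and four in five fall between +15.4 kcal/mol and +18.5 kcal/mol; this step's own correction lies inside that range. For a further step of the class: add 17.3 kcal/mol to its electronic reaction energy to obtain the one in free energy; margin 1.9 kcal/mol (how far that range reaches from its median); what the margin covers is the correction's spread, not the error of a reaction energy. On this step the coarser rule gives -27.1 kcal/mol against -27.9 kcal/mol computed: 0.8 kcal/mol apart, inside the coarser rule's margin of 2.0 kcal/mol. With the class's median, -45.2 kcal/mol plus 17.3 kcal/mol, the estimate for this step, -27.9 kcal/mol, meets the computed value to the tenth; the nearer estimate is the class's.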